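`CO[C:3]1=[CH:9][CH:4]=[CH:7][CH2:6][S:5](=O)(=O)[CH2:2]1>>CO[C:3](/[CH:9]=[CH:4]\[CH:7]=[CH2:6])=[CH2:2].O=[S:5]=O`

`COC(=O)C[C:3]1=[CH:9][CH:4]=[CH:7][CH2:6][S:5](=O)(=O)[CH2:2]1>>COC(=O)C[C:3](/[CH:9]=[CH:4]\[CH:7]=[CH2:6])=[CH2:2].O=[S:5]=O`

One class holds both reactions shown: taken from left to right as drawn, either one is a cheletropic loss of sulfur dioxide from a 2,7-dihydrothiepine 1,1-dioxide to a hexa-1,3,5-triene whose middle double bond is cis along the chain.

The single change between the two structures is the group on C3: methoxy in the methoxy member, (methoxycarbonyl)methyl in the (methoxycarbonyl)methyl member. On the left-hand side of each reaction stands one molecule, a seven-membered ring of six carbons and one sulfur, with two oxygens on the sulfur. On the right-hand side stand two molecules: sulfur dioxide, which holds S5, and an open chain of six carbons in the sequence C2, C3, C9, C4, C7, C6. For both members the bond changes are the same. C6-S5 breaks and C2-S5 breaks, and C2 and C6 are the two ends of the chain. C3-C2 rises to a double bond, C4-C9 rises to a double bond, and C6-C7 rises to a double bond. C9-C3 drops to a single bond and C7-C4 drops to a single bond. In the methoxy member the oxygen of the group is the atom bonded to C3. In the (methoxycarbonyl)methyl member a methylene carbon is bonded to C3, with the ester group one atom further off. On both sides the group stands directly on C3, an atom whose bonds change. On the left-hand side C3 is a ring atom two bonds from S5; on the right-hand side it is an inner atom of the chain, bonded to the end atom C2.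

A reaction energy is, for both members, the difference between the separate, relaxed molecules of the two sides, left-hand side subtracted from right-hand side; neither kind of energy has structures of its own: structures and harmonic frequencies are those of B3LYP-D3(BJ)/def2-SVP; which member has the lower, that is the more negative, reaction energy is said only for differences above 1.0 kcal/mol; only the kind of energy changes; level and medium stay B3LYP-D3(BJ)/def2-SVP and the gas phase; the conditions behind a free energy are an ideal gas at 1 atm for each molecule, and 298.15 K; where one molecule becomes two, vibration is traded for the free motion of a further molecule, and the entropy so gained puts the reaction energy in free energy below the electronic one.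

In electronic energy, 12.8 kcal/mol is computed as the reaction energy of the methoxy member, 18.6 kcal/mol as that of the (methoxycarbonyl)methyl member: a difference of 5.8 kcal/mol, and the methoxy member lies lower.

The methoxy member's reaction energy in free energy amounts to -5.0 kcal/mol, the (methoxycarbonyl)methyl member's to -0.1 kcal/mol, so that the methoxy member lies 4.9 kcal/mol lower.

Run the (methoxycarbonyl)methyl member's reaction forwards and the methoxy member's backwards, on paper: the energy of that exchange is the (methoxycarbonyl)methyl member's reaction energy less the methoxy member's.

The methoxy member's reaction energy shifts by -17.8 kcal/mol between electronic energy and free energy; the (methoxycarbonyl)methyl member's shifts by -18.7 kcal/mol; the difference between the two changes by 0.9 kcal/mol, from +5.8 kcal/mol to +4.9 kcal/mol.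

For 128 pairs from 92 reactions of the class, by size, reaction energies shift by 17.9 kcal/mol in the median and differences change by 0.3 kcal/mol; eight in ten differences change by no more than 0.7 kcal/mol; a lower member can be named in electronic energy in 82 pairs: in free energy the same member is lower in 75, the other in none, and the call is too close in 7; this pair was itself counted.

Looking ahead to the next pair of this class, take the difference as it stands in electronic energy and use that value in free energy: eight pairs out of ten stay within 0.7 kcal/mol; the lower member stays the lower in 75 of 82 pairs that can be ranked; single reaction energies are shifted at least twice as much, 17.9 kcal/mol against 0.3 kcal/mol in the median; agreement between the two settings is counted; the accuracy of the harmonic treatment is a separate matter.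

In this pair the difference changes by 0.9 kcal/mol, outside the rule's 0.7 kcal/mol; and the methoxy member keeps the lower reaction energy from electronic energy to free energy.

How often such an estimate holds was counted on some computed cases of the class; for further cases it may hold less often.

B3LYP-D3(BJ)/def2-SVP puts the electronic reaction energies too low: on the same geometries ωB97M-V/def2-TZVP gives +21.4 kcal/mol for the methoxy member and +25.0 kcal/mol for the (methoxycarbonyl)methyl member. In free energy that makes +3.6 kcal/mol for the methoxy member and +6.3 kcal/mol for the (methoxycarbonyl)methyl member, which is uphill, not downhill.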